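Notes to self on this one. The forecaster saw the two structures, the bonds that change, the level and the medium; it saw no number of the calculation. The reaction as drawn is `CCC[CH2:4][OH:1].Fc1cccc([CH:7]=[O:8])c1>>CCC[CH:4]=[O:1].Fc1cccc([CH2:7][OH:8])c1`.

As drawn, from left to right, this step is an uncatalysed transfer of two hydrogens from an alcohol to a carbonyl group.

Partner A is `CCC[CH2:4][OH:1]`, which bears O1, H4, C4 and H1, and partner B is `[O:8]=[CH:7]c1cccc(F)c1`, which bears C7 and O8. On C4 sit H4 and O1, and O1 carries H1. In partner B, C7 is the carbonyl carbon attached to the fluorinated ring, and O8 is double-bonded to it. Reading across the arrow, H4 moves from C4 to C7 and H1 moves from O1 to O8. So H4-C7 and H1-O8 form, while H4-C4 and O1-H1 break. C4-O1 rises to a double bond and C7-O8 drops to a single bond.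

The forecaster pictured the two transfers coupled in one cyclic transition state. It assumed that H4 would travel as a hydride and H1 as a proton. The forecaster reasoned that the reacting ring would have to carry the whole shift of charge unaided, so the step should be expensive. The forecaster reasoned that the meta fluorine would make C7 a slightly better hydride acceptor and O8 a slightly poorer proton acceptor, and that the two effects should roughly cancel. The forecaster reasoned that the aryl aldehyde would lose conjugation with its ring and that the aliphatic aldehyde would gain nothing comparable. The forecaster judged the step close to neutral and slightly endothermic. The forecaster concluded that such a step should have a central transition state. The forecaster pictured H4 bridging C4 and C7 with H4-C4 stretched beyond its normal length. The forecaster pictured H1 between the two oxygens with H1-O8 already fairly short. The forecaster then guessed a value for the barrier and for each of those two distances.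

Now the calculation. The path runs in one stage, and its saddle point has a single imaginary frequency of 1492i cm-1.

How high is the climb? Unless the sentence names something else, read every energy as electronic energy at ωB97M-V/def2-TZVP on geometries from B3LYP-D3(BJ)/def2-SVP in the gas phase and every barrier as measured from the separated molecules. Across the whole step, the two sides differ by a reaction energy that comes to 1.3 kcal/mol in electronic energy between the separate, relaxed molecules of the two sides at ωB97M-V/def2-TZVP//B3LYP-D3(BJ)/def2-SVP in the gas phase. One figure for the climb itself is a barrier of 20.6 kcal/mol in electronic energy above the separated molecules at B3LYP-D3(BJ)/def2-SVP in the gas phase. The other figure is a barrier of 28.6 kcal/mol in electronic energy above the separated molecules at ωB97M-V/def2-TZVP//B3LYP-D3(BJ)/def2-SVP in the gas phase. The blind forecast of 36.0 kcal/mol for the barrier in electronic energy above the separated molecules at ωB97M-V/def2-TZVP//B3LYP-D3(BJ)/def2-SVP in the gas phase lies 7.4 kcal/mol over the calculated value.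

How is the cost shared between the partners? The electronic distortion energy of partner A at B3LYP-D3(BJ)/def2-SVP in the gas phase, 51.3 kcal/mol, is larger than that of partner B, 14.6 kcal/mol. Opposing that cost stands an electronic interaction energy of -45.2 kcal/mol between the two distorted partners at the transition state at B3LYP-D3(BJ)/def2-SVP in the gas phase.

Next, the geometry, beginning with H4 on its way from C4 to C7. The path opens with an H4-C4 distance of 1.11 Å at the reactant end of the path and reaches an H4-C4 distance of 1.34 Å at the transition state. The forecast of 1.38 Å for H4-C4 is 0.04 Å longer than the calculated value and counts as a hit. On the receiving end, the saddle point has an H4-C7 distance of 1.35 Å, and the path closes with an H4-C7 distance of 1.11 Å at the product end of the path.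

H1 has to pass from O1 to O8. Its old bond starts from an O1-H1 distance of 0.97 Å at the reactant end of the path and reaches an O1-H1 distance of 1.21 Å at the transition state. Its new partner shows an H1-O8 distance of 1.17 Å, and the path closes with an H1-O8 distance of 0.98 Å at the product end of the path. The blind forecast of 1.20 Å for H1-O8 at the transition state is 0.03 Å longer than the calculated value and counts as a hit.

Lengths alone leave open how far each bond has come, so bond orders are the next thing to look at. By bond order is meant the Wiberg bond order in the IAO basis, by charge the IAO charge, at B3LYP-D3(BJ)/def2-SVP. On the carbon side of the ring of atoms and the oxygen side, the values run like this. The bond order of H4-C7 at the transition state, 0.46, and that of H1-O8, 0.46, are about the same. The bond order of H4-C4 at the transition state, 0.46, and that of O1-H1, 0.42, are about the same. The two carbon-oxygen bonds stand at C4-O1 with a bond order of 1.32 at the transition state and C7-O8 with a bond order of 1.29.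

Progress along the way, bond by bond: H4-C7 has covered 49% of the way to its product bond order, and H4-C4 has covered 51% of the way to its product bond order. For the two bonds at H1, H1-O8 has covered 54% of the way to its product bond order, and O1-H1 has covered 53% of the way to its product bond order. The four forming and breaking bonds have made 52% of their change in bond order on average. The blind forecast that the transition state would be central holds: the transition state is central.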